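I start from the bonds of `C[CH2:5][OH:8].c1cc(C[CH:2]=[O:6])co1>>C[CH:5]=[O:8].c1cc(C[CH2:2][OH:6])co1`: H5-C2 and H8-O6 form, H5-C5 and O8-H8 break. So H5 leaves C5 and lands on C2, and H8 leaves O8 and lands on O6. C5 carries a methyl group and O8. C2 is the carbonyl carbon of the other molecule, with O6 on it, and a methylene links C2 to a five-membered ring that holds one oxygen. Nothing changes in that ring as drawn. C5-O8 rises to a double bond. C2-O6 drops to a single bond.

The step drawn here, read from left to right, is an uncatalysed transfer of two hydrogens from an alcohol to a carbonyl group.

Now I need my footing. The saddle point and the minima on both sides were optimised at B3LYP-D3(BJ)/def2-SVP, and every other level here is a single point on those geometries. How high is the barrier at the geometry's own level? What is the energy balance of the step? What do the other levels give for each, and how large is each shift of the barrier? I keep those questions open and take them in turn.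

The setting, unless another is named: electronic energy, B3LYP-D3(BJ)/def2-SVP, the gas phase, with a barrier measured from the separated molecules.

For this pair of hydrogens crossing over, the calculation gives an 18.6 kcal/mol barrier at B3LYP-D3(BJ)/def2-SVP in the gas phase, in electronic energy, above the separated molecules. For the whole step I write down a reaction energy of -2.7 kcal/mol at B3LYP-D3(BJ)/def2-SVP in the gas phase, in electronic energy, between the separate, relaxed molecules of the two sides.

Now I change the basis set alone. Single points on those geometries return a 21.5 kcal/mol barrier at B3LYP-D3(BJ)/6-31G(d)//B3LYP-D3(BJ)/def2-SVP in the gas phase, in electronic energy, above the separated molecules. Its companion for the whole step is a reaction energy of -2.7 kcal/mol at B3LYP-D3(BJ)/6-31G(d)//B3LYP-D3(BJ)/def2-SVP in the gas phase, in electronic energy, between the separate, relaxed molecules of the two sides. From B3LYP-D3(BJ)/def2-SVP to B3LYP-D3(BJ)/6-31G(d)//B3LYP-D3(BJ)/def2-SVP the barrier, counted from the separated molecules, rises by 2.9 kcal/mol; both barriers are in electronic energy in the gas phase.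

I note that and commit to the next basis set. Single points on the same geometries bring a 23.4 kcal/mol barrier at B3LYP-D3(BJ)/def2-TZVP//B3LYP-D3(BJ)/def2-SVP in the gas phase, in electronic energy, above the separated molecules. The balance of the step comes out as a reaction energy of -2.2 kcal/mol at B3LYP-D3(BJ)/def2-TZVP//B3LYP-D3(BJ)/def2-SVP in the gas phase, in electronic energy, between the separate, relaxed molecules of the two sides. From B3LYP-D3(BJ)/def2-SVP to B3LYP-D3(BJ)/def2-TZVP//B3LYP-D3(BJ)/def2-SVP the barrier, counted from the separated molecules, rises by 4.8 kcal/mol; both barriers are in electronic energy in the gas phase.

One level remains, and its name tells me that functional and basis set both change. Single points on those geometries deliver a 26.1 kcal/mol barrier at ωB97X-D/6-311+G(d,p)//B3LYP-D3(BJ)/def2-SVP in the gas phase, in electronic energy, above the separated molecules. For the balance I write a reaction energy of -2.3 kcal/mol at ωB97X-D/6-311+G(d,p)//B3LYP-D3(BJ)/def2-SVP in the gas phase, in electronic energy, between the separate, relaxed molecules of the two sides. From B3LYP-D3(BJ)/def2-SVP to ωB97X-D/6-311+G(d,p)//B3LYP-D3(BJ)/def2-SVP the barrier, counted from the separated molecules, rises by 7.5 kcal/mol; both barriers are in electronic energy in the gas phase.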